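`[H]/N=[CH:3]\[C@@H:2](C)[CH2:8][O:6]O`

A: Take the ring of four reacting atoms at the saddle point: C3, C2, C8 and O6. The starting molecule is `[H]/N=[CH:3]\[C@@H:2](C)[CH2:8][O:6]O`. C2 carries a methyl group, the imine carbon C3 and the methylene carbon C8, and C8 holds O6 of the hydroperoxy group.

B: And the products?

A: Propene, `C[CH:2]=[CH2:8]`, and `[H]/N=[CH:3]\[O:6]O`. Reading one side against the other, C2-C3 breaks and C8-O6 breaks. C3-O6 forms. C2-C8 rises to a double bond.

B: So the hydroperoxy group is handed from C8 to C3 while the imine carbon leaves C2. Every atom of the ring takes part in two of the changing bonds. How high is the saddle point above the starting molecule? And how does that number depend on the level at which the energy is evaluated?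

A: The convention comes before any energy. Here the level is B3LYP-D3(BJ)/def2-SVP in the gas phase and the energies are given in electronic energy, unless something else is named; a barrier is counted from the minimum at the reactant end of the path. The geometries of the saddle point and of the minima on both sides were optimised there. For the climb, the calculation finds a barrier in electronic energy above the minimum at the reactant end of the path at B3LYP-D3(BJ)/def2-SVP in the gas phase that comes to 71.7 kcal/mol.

B: What does the other end of the path look like in energy?

A: Across the whole step there is a reaction energy in electronic energy between the minima at the two ends of the path at B3LYP-D3(BJ)/def2-SVP in the gas phase that comes to 11.6 kcal/mol.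

B: Now the other levels, as single points on those same structures. Take them one by one.

A: One of them yields a barrier in electronic energy above the minimum at the reactant end of the path at M06-2X/def2-TZVP//B3LYP-D3(BJ)/def2-SVP in the gas phase that comes to 78.0 kcal/mol. Set against the level of the geometries, going from B3LYP-D3(BJ)/def2-SVP to M06-2X/def2-TZVP//B3LYP-D3(BJ)/def2-SVP, in electronic energy in the gas phase, raises the barrier, counted from the minimum at the reactant end of the path, by 6.3 kcal/mol.

B: And its reaction energy?

A: For propene and its partner the computed value is a reaction energy in electronic energy between the minima at the two ends of the path at M06-2X/def2-TZVP//B3LYP-D3(BJ)/def2-SVP in the gas phase that comes to 12.3 kcal/mol.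

B: Then the remaining level.

A: Its answer for the climb is a barrier in electronic energy above the minimum at the reactant end of the path at ωB97M-V/def2-TZVP//B3LYP-D3(BJ)/def2-SVP in the gas phase that comes to 76.3 kcal/mol. As for the shift, going from B3LYP-D3(BJ)/def2-SVP to ωB97M-V/def2-TZVP//B3LYP-D3(BJ)/def2-SVP, in electronic energy in the gas phase, raises the barrier, counted from the minimum at the reactant end of the path, by 4.6 kcal/mol.

B: What does it say for the two ends of the path?

A: It returns a reaction energy in electronic energy between the minima at the two ends of the path at ωB97M-V/def2-TZVP//B3LYP-D3(BJ)/def2-SVP in the gas phase that comes to 11.9 kcal/mol.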